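The bonds to make and break stand in `S1CC(N(/C1=C(/[C:2](=O)[O-:9])C#N)c1c(cccc1)F)=O.[CH3:7][Cl:5]>>C1(CS/C(N1c1ccccc1F)=C(\[C:2](=O)[O:9][CH3:7])C#N)=O.[Cl-:5]`: O9-C7 forms, C7-Cl5 breaks. C7 is the methyl carbon of the chloromethane. O9 is a carboxylate oxygen of the substrate, bonded to C2, and it bears the negative charge. In the product C7 is bonded to O9, and Cl5 stands alone as chloride. The overall charge is minus one on both sides.

The drawing shows an SN2 attack on an alkyl halide by a carboxylate.

Now my questions. How high is the barrier of this step? Which kind of energy do I quote? Where does the count begin? I commit to one convention before any number.

I take the plain one: the scale is gas-phase electronic energy, from the separated molecules, except where stated. OrbMol v2 (a neural network potential) gave structures and energies.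

For this saddle point I write down an 11.6 kcal/mol barrier in electronic energy above the separated molecules. A single initial conformer stands behind the barrier.

That is the bare electronic number. Next I change the kind of energy and go to free energy. In the treatment of low modes after Grimme, each vibration's entropy lies between that of a harmonic oscillator and that of a free rotor, the softer the vibration the closer to the rotor, while zero-point energy and enthalpy stay harmonic. In free energy (298 K, 1 atm, Grimme's treatment of low modes), the barrier counted from the separate molecules lies 11.3 kcal/mol above its value in electronic energy. Same saddle point, new number: the step carries a 22.9 kcal/mol barrier in free energy above the separated molecules.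

Now the zero. Two partners can meet before they react. The reactant side then has a minimum of its own, the pair held together, and a count can begin there. Counting from the complex of the two partners instead of the separate molecules puts 9.7 kcal/mol on the electronic barrier. I note a 21.3 kcal/mol barrier in electronic energy above the two partners' complex. On the free-energy side I write a 22.3 kcal/mol barrier in free energy above the partners' complex. The potential was fitted to ωB97M-V/def2-TZVPD.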